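The forecaster saw the structures and the bonds that change, and it saw no number of any kind. No length, no energy and no charge reached it. Let us start at the same place and put the drawing on the board: `[N-:5]=[N+:2]=[O:3].CCC[C:6]#[C:1]C>>CCC[c:6]1[n:5][n:2][o:3][c:1]1C`. As drawn, from left to right, this step is a 1,3-dipolar cycloaddition of nitrous oxide to an alkyne. Partner A is `[N-:5]=[N+:2]=[O:3]`, which bears N2, O3 and N5, and partner B is `C[C:1]#[C:6]CCC`, which bears C1 and C6.

We read the drawing slowly, one partner at a time. In partner A, N2 stands in the middle, with O3 at one end and N5 at the other. In partner B, C1 and C6 are joined by the triple bond, with a methyl group on C1 and a propyl group on C6. O3-C1 forms on one side and N5-C6 forms on the other, so a ring of five atoms closes. Those two new bonds are what we shall watch.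

What did the forecaster make of this drawing? The forecaster reasoned that nitrous oxide would be a reluctant partner. It expected a wide orbital gap to the alkyne. It thought that this reluctance should decide the height of the barrier above the prereactive complex. The forecaster reasoned, probably mistakenly, that the nitrogen end would be the better donor; in nitrous oxide the nucleophilic end is usually taken to be the oxygen. It expected N5-C6 to be the shorter of the two forming bonds at the transition state. On the same premise it thought that oxygen would be the poorer partner, so O3-C1 should stay the longer one. It expected the step to release energy, and it reasoned that the reluctant partner should still hold the geometry back. It concluded that the transition state would be central.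

Now we turn to the calculation. We take the geometry in hand and leave the energies for the end of the board. What we have is a saddle point with a single imaginary frequency of 456i cm-1, and the path has a single stage.

We start with the carbon-nitrogen contact. The optimised structure has N5-C6 measuring 2.03 Å at the transition state. The forecast of 2.10 Å for N5-C6 proved 0.07 Å too long, which counts as a hit. Now we cross the ring to the carbon-oxygen contact, where the same structure shows O3-C1 measuring 2.19 Å. The forecast of 2.40 Å for O3-C1 proved 0.21 Å too long. To give those two distances a scale, we write beside them O3-C1 measuring 1.34 Å at the product end of the path and N5-C6 measuring 1.38 Å.

For the next columns on the board, the bond orders are of Wiberg's kind, in the IAO basis and the charges are IAO charges, at B3LYP-D3(BJ)/def2-SVP. Around the ring the calculation has an O3-C1 bond order of 0.26 at the transition state and an N5-C6 bond order of 0.37. The bonds already present in the two partners show an O3-N2 bond order of 1.43, an N2-N5 bond order of 2.12 and a C1-C6 bond order of 2.41. O3-C1 stands at 22% of its change in bond order, and N5-C6 stands at 30% of its change in bond order. The two forming bonds have made 26% of their change in bond order on average, and the calculation adds a synchronicity of 0.84 at the transition state. The blind forecast that the transition state would be central does not hold: the transition state is early.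

Charge comes next on the board. Between the partners, partner B has given up 0.13 e of charge at the transition state, and partner A has taken up 0.13 e of charge at the transition state. Atom by atom, we set each value at the saddle point beside its value in the reactant. At the oxygen end we write down -0.30 e on O3 at the reactant end of the path and -0.30 e on O3 at the transition state. At the nitrogen end the pair is -0.18 e on N5 at the reactant end of the path and -0.16 e on N5 at the transition state. On the first alkyne carbon we have -0.07 e on C1 at the reactant end of the path and 0.01 e on C1 at the transition state, and on its neighbour we have -0.08 e on C6 at the reactant end of the path and -0.04 e on C6 at the transition state.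

We also want the frontier orbitals up there, the filled level of partner B and the empty level of partner A, which stand as the HOMO of partner B at -6.7 eV at B3LYP-D3(BJ)/def2-SVP and the LUMO of partner A at -0.5 eV at B3LYP-D3(BJ)/def2-SVP. Written as gaps, the gap from the HOMO of partner B to the LUMO of partner A at B3LYP-D3(BJ)/def2-SVP, 6.2 eV, is smaller than the gap from the HOMO of partner A to the LUMO of partner B at B3LYP-D3(BJ)/def2-SVP, 10.7 eV.

That leaves the energies, which we have kept for the end. Here the level is ωB97X-D/def2-TZVP//B3LYP-D3(BJ)/def2-SVP in the gas phase, energies are told in electronic energy and a barrier is measured from the complex of the two partners, save where something else is named. Across the whole step the calculation gives a reaction energy of -39.6 kcal/mol in electronic energy between the minima at the two ends of the path at ωB97X-D/def2-TZVP//B3LYP-D3(BJ)/def2-SVP in the gas phase. And what does the saddle point cost? We pull it apart on the board into the two distorted partners and the contact between them. The 30.4 kcal/mol of electronic energy to distort partner A, the 10.5 kcal/mol of electronic energy to distort partner B and the electronic interaction energy of -17.4 kcal/mol between them add up to the barrier of 23.5 kcal/mol in electronic energy above the separated molecules at B3LYP-D3(BJ)/def2-SVP in the gas phase. Counted from the complex, the climb comes out as a barrier that comes to 33.7 kcal/mol in electronic energy above the complex of the two partners at ωB97X-D/def2-TZVP//B3LYP-D3(BJ)/def2-SVP in the gas phase. The blind forecast of 30.0 kcal/mol for the barrier in electronic energy above the complex of the two partners at ωB97X-D/def2-TZVP//B3LYP-D3(BJ)/def2-SVP in the gas phase proved 3.7 kcal/mol too low.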